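`C[SiH:2](C)[C@H:6]1[CH:5]=[CH:8][CH:4]=[C:9]1c1ccc(F)cc1`

A dimethylsilyl group sits on C6 of a five-membered carbon ring, and the ring neighbour C9 carries a para-fluorophenyl group. The reaction as drawn is `C[SiH:2](C)[C@H:6]1[CH:5]=[CH:8][CH:4]=[C:9]1c1ccc(F)cc1>>C[SiH:2](C)[C@@:9]1(c2ccc(F)cc2)[CH:6]=[CH:5][CH:8]=[CH:4]1`. As drawn, from left to right, this step is a [1,5]-sigmatropic shift of a silyl group around a cyclopentadiene ring.

In the reactant, C6 is the one saturated ring carbon. Besides its two ring neighbours, C5 and C9, it holds Si2 and one hydrogen, four different partners, and it is drawn with a defined configuration. Si2 holds two methyl groups and one hydrogen, and all three stay on silicon through the step. The other four ring atoms are alkene carbons: C5 and C8 share one double bond, C4 and C9 share the other, and a single bond joins C8 to C4. C5, C8 and C4 each carry one hydrogen. C9 carries none; its third partner is the aryl ring. That aryl ring and its fluorine take part in none of the bond changes as drawn. C6 and C9 are directly joined, and that ring bond is the same on both sides, so silicon ends up on the atom next door.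

Two bonds change at silicon: Si2-C9 forms and Si2-C6 breaks. Four ring bonds change as well. C6-C5 rises to a double bond, and C4-C8 rises to a double bond. C9-C4 drops to a single bond, and C8-C5 drops to a single bond. The new saturated ring carbon is C9, which bears Si2 and the para-fluorophenyl group, while C6 is now an alkene carbon with its one hydrogen.

Barriers from the reactant at its lowest located minimum, in electronic energy, in the gas phase, on geometries optimised at B3LYP-D3(BJ)/def2-SVP. From M06-2X/def2-TZVP to ωB97M-V/def2-TZVP this step's barrier goes from 14.4 kcal/mol to 15.1 kcal/mol: by +0.7 kcal/mol. The 212 steps of its class computed alike show +1.0 kcal/mol in the median for that change, eight of ten between +0.7 kcal/mol and +1.1 kcal/mol: this step lies at the lower edge of that span. For a next step of this class computed alike: add the class's median to the barrier at M06-2X/def2-TZVP and allow for 0.3 kcal/mol: so near the sum came to the barrier at ωB97M-V/def2-TZVP in eight of ten or more of these steps. Held against this step: the sum, 15.4 kcal/mol, lies 0.3 kcal/mol from the barrier at ωB97M-V/def2-TZVP, 15.1 kcal/mol: inside the allowance.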